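I read the drawing first: `C1C[N+:3]([O-:5])=[CH:6]C1.C[C:8](C)=[CH:2]C(=O)C(F)(F)F>>C[C:8]1(C)[O:5][N:3]2CCC[C@@H:6]2[C@H:2]1C(=O)C(F)(F)F`. On the left, O5 sits on N3, and N3 is double-bonded to C6 inside a five-membered ring. N3 carries the plus charge and O5 the minus charge. C6 bears one hydrogen. In the alkene, C8 bears two methyl groups. C2 bears one hydrogen and the trifluoroacetyl group.

As drawn, from left to right, this step is a 1,3-dipolar cycloaddition of a nitrone to an alkene.

Two bonds form: C6-C2 and O5-C8. C6-N3 drops to a single bond, and C2-C8 drops to a single bond. The reacting atoms make a ring of five atoms at the transition state, and this path is exo, with the trifluoroacetyl carbonyl s-cis to the reacting C2-C8 double bond.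

What height should I look for? The forecaster reasoned that the trifluoroacetyl group should lower the alkene's accepting orbital and keep the barrier down. It expected the two methyl groups on C8 to hamper the O5-C8 bond and push the barrier up. The forecaster thought that two pi bonds turning into two sigma bonds should release energy. It expected the new bond to a quaternary carbon to temper that release. It expected the lost conjugation between alkene and carbonyl to temper it as well.

I fix my convention now. The setting, unless another is named: electronic energy, ωB97M-V/def2-TZVP//B3LYP-D3(BJ)/def2-SVP, the gas phase, with a barrier measured from the separated molecules. The calculation gives a barrier that comes to 3.2 kcal/mol in electronic energy above the separated molecules at ωB97M-V/def2-TZVP//B3LYP-D3(BJ)/def2-SVP in the gas phase. On the height of the climb, the blind forecast of 17.0 kcal/mol for the barrier in electronic energy above the separated molecules at ωB97M-V/def2-TZVP//B3LYP-D3(BJ)/def2-SVP in the gas phase turned out 13.8 kcal/mol too high.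

That was the bare electronic energy. I go on to the other kinds. With zero-point energy in, I get a barrier that comes to 4.8 kcal/mol in electronic energy with zero-point energy above the separated molecules at ωB97M-V/def2-TZVP//B3LYP-D3(BJ)/def2-SVP in the gas phase. Enthalpy gives a barrier that comes to 4.1 kcal/mol in enthalpy above the separated molecules at ωB97M-V/def2-TZVP//B3LYP-D3(BJ)/def2-SVP in the gas phase.

The free energy of activation is the free-energy difference between the saddle point and its starting point, the quantity that enters the rate of the step. The harmonic treatment gives a barrier that comes to 18.6 kcal/mol in free energy (harmonic, 1 atm) above the separated molecules at ωB97M-V/def2-TZVP//B3LYP-D3(BJ)/def2-SVP in the gas phase. Grimme's treatment of the low modes gives a barrier that comes to 19.2 kcal/mol in free energy (low modes after Grimme, 1 atm) above the separated molecules at ωB97M-V/def2-TZVP//B3LYP-D3(BJ)/def2-SVP in the gas phase. The standard state is next. The harmonic treatment now gives a barrier that comes to 16.7 kcal/mol in free energy (harmonic, 1 M) above the separated molecules at ωB97M-V/def2-TZVP//B3LYP-D3(BJ)/def2-SVP in the gas phase. The low-mode treatment now gives a barrier that comes to 17.3 kcal/mol in free energy (low modes after Grimme, 1 M) above the separated molecules at ωB97M-V/def2-TZVP//B3LYP-D3(BJ)/def2-SVP in the gas phase.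

So far I have counted from the separated molecules. The partners also form a complex at the reactant end of the path. Starting there, I get a barrier that comes to 13.6 kcal/mol in electronic energy above the complex of the two partners at ωB97M-V/def2-TZVP//B3LYP-D3(BJ)/def2-SVP in the gas phase. The low-mode free energy from that complex is a barrier that comes to 14.9 kcal/mol in free energy (low modes after Grimme, 1 atm) above the complex of the two partners at ωB97M-V/def2-TZVP//B3LYP-D3(BJ)/def2-SVP in the gas phase.

Where does the step lead? The geometry level gives a -11.6 kcal/mol reaction energy in electronic energy between the minima at the two ends of the path at B3LYP-D3(BJ)/def2-SVP in the gas phase. The path ends with a -21.4 kcal/mol reaction energy in electronic energy between the minima at the two ends of the path at ωB97M-V/def2-TZVP//B3LYP-D3(BJ)/def2-SVP in the gas phase. The separate molecules give a -31.8 kcal/mol reaction energy in electronic energy between the separate, relaxed molecules of the two sides at ωB97M-V/def2-TZVP//B3LYP-D3(BJ)/def2-SVP in the gas phase. The blind forecast of -22.0 kcal/mol for the reaction energy in electronic energy between the separate, relaxed molecules of the two sides at ωB97M-V/def2-TZVP//B3LYP-D3(BJ)/def2-SVP in the gas phase turned out 9.8 kcal/mol too high.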